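I read the drawn step: `c1cccc(-c2c(OC[CH:9]=[CH2:1])[c:8]c(CCC)n(Cc3ccc(-c4c(cccc4)-c4n[nH]nn4)cc3)c2=O)c1>>n1(Cc2ccc(-c3c(cccc3)-c3n[nH]nn3)cc2)c(=O)c(c2OC[C@@H:9]([CH2:1])[c:8]2c1CCC)-c1ccccc1`. I begin at C8. It is a ring carbon with an open valence and no hydrogen. One ring neighbour carries the propyl group. The other ring neighbour carries the oxygen of the allyl group. Further round the ring come a carbon with a phenyl group, a carbonyl and a nitrogen carrying a biaryl substituent with a tetrazole. The allyl oxygen holds a methylene, and that methylene holds C9. C9 is doubly bonded to C1, a terminal methylene. So the radical carbon and the alkene belong to one molecule, linked through the oxygen.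

This is a five-membered ring closure by an aryl radical on an allyl group.

Now the bonds. C9-C8 forms. C1-C9 falls to a single bond. In the product the open valence stands on C1.

How far apart are C9 and C8 at the saddle point? And how much has C1-C9 changed there? The optimised saddle point shows C9-C8 at 2.37 Å at the transition state and C1-C9 measuring 1.34 Å at the saddle. For comparison I take C1-C9 measuring 1.32 Å at the path's start. I place beside them C9-C8 measuring 1.52 Å at the path's end and C1-C9 measuring 1.49 Å at the end of the path.

Now I turn to the energy. How high is the climb? One note on the energies: the measure is gas-phase free energy (low modes treated after Grimme, at 298 K and 1 atm), from the starting minimum. OrbMol v2 (a neural network potential) yielded both geometries and energies. Closing the ring costs a 3.6 kcal/mol barrier. Where does the step land? I write down a reaction energy of -36.4 kcal/mol between the two end minima. The barrier rests on a single initial conformer. The potential approximates ωB97M-V/def2-TZVPD.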